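We write the step on the board, `[CH:6]#[N+:3][NH-:8].CC(=O)OCC/[CH:4]=[N:2]/C>>CC(=O)OCC[C@@H:4]1[NH:8][N:3]=[CH:6][N:2]1C`, and name the bonds it has to make: C6-N2 and N8-C4. No bond has to break outright. N2-C4 drops to a single bond, and C6-N3 is drawn triple on the left and double on the right.

The step drawn here, read from left to right, is a 1,3-dipolar cycloaddition of a nitrile imine to an imine.

The product ring as drawn holds five atoms: C4, N8, N3, C6 and N2. C4 carries the two-carbon chain that ends in the ester group, and N2 carries the methyl group. At the saddle point the reacting atoms form a ring of five atoms.

We work with one set of structures. The saddle point and the minima on both sides are optimised at B3LYP-D3(BJ)/def2-SVP, and every other level is a single point on those geometries. How high is the barrier on these structures, how much energy separates the two sides, and how far do those numbers differ from one level to the next?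

The setting, unless another is named: electronic energy, B3LYP-D3(BJ)/def2-SVP, the gas phase, with a barrier measured from the separated molecules. We begin with the level of the geometries, where the calculation gives the step a barrier of 3.8 kcal/mol above the separated molecules, in electronic energy at B3LYP-D3(BJ)/def2-SVP in the gas phase. Across the whole step we write down a reaction energy that comes to -60.2 kcal/mol between the separate, relaxed molecules of the two sides, in electronic energy at B3LYP-D3(BJ)/def2-SVP in the gas phase. The dispersion term has a number of its own: at B3LYP-D3(BJ)/def2-SVP, in electronic energy, the D3(BJ) dispersion term lowers the barrier, counted from the separated molecules, by 6.5 kcal/mol.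

Our next level is the same one with that term taken away. Here the step carries a barrier of 10.3 kcal/mol above the separated molecules, in electronic energy at B3LYP/def2-SVP//B3LYP-D3(BJ)/def2-SVP in the gas phase. Beside it we note a reaction energy that comes to -50.8 kcal/mol between the separate, relaxed molecules of the two sides, in electronic energy at B3LYP/def2-SVP//B3LYP-D3(BJ)/def2-SVP in the gas phase.

Now the basis set changes and the functional stays. The board gets a barrier of 9.8 kcal/mol above the separated molecules, in electronic energy at B3LYP/6-31G(d)//B3LYP-D3(BJ)/def2-SVP in the gas phase. For the two sides we add a reaction energy that comes to -50.2 kcal/mol between the separate, relaxed molecules of the two sides, in electronic energy at B3LYP/6-31G(d)//B3LYP-D3(BJ)/def2-SVP in the gas phase. From B3LYP-D3(BJ)/def2-SVP to B3LYP/6-31G(d)//B3LYP-D3(BJ)/def2-SVP the barrier, counted from the separated molecules, rises by 6.0 kcal/mol; both barriers are in electronic energy in the gas phase.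

We turn to another functional, with a dispersion term again and a new basis set. The step now stands at a barrier of 5.9 kcal/mol above the separated molecules, in electronic energy at PBE0-D3(BJ)/def2-TZVP//B3LYP-D3(BJ)/def2-SVP in the gas phase. The two sides come with a reaction energy that comes to -61.7 kcal/mol between the separate, relaxed molecules of the two sides, in electronic energy at PBE0-D3(BJ)/def2-TZVP//B3LYP-D3(BJ)/def2-SVP in the gas phase. From B3LYP-D3(BJ)/def2-SVP to PBE0-D3(BJ)/def2-TZVP//B3LYP-D3(BJ)/def2-SVP the barrier, counted from the separated molecules, rises by 2.1 kcal/mol; both barriers are in electronic energy in the gas phase.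

Two levels remain, and they share a functional and differ in basis set. The first of them has a barrier of 6.0 kcal/mol above the separated molecules, in electronic energy at ωB97X-D/6-311+G(d,p)//B3LYP-D3(BJ)/def2-SVP in the gas phase. Its entry for the two sides is a reaction energy that comes to -63.4 kcal/mol between the separate, relaxed molecules of the two sides, in electronic energy at ωB97X-D/6-311+G(d,p)//B3LYP-D3(BJ)/def2-SVP in the gas phase. From B3LYP-D3(BJ)/def2-SVP to ωB97X-D/6-311+G(d,p)//B3LYP-D3(BJ)/def2-SVP the barrier, counted from the separated molecules, rises by 2.2 kcal/mol; both barriers are in electronic energy in the gas phase.

The second of them has a barrier of 8.3 kcal/mol above the separated molecules, in electronic energy at ωB97X-D/def2-TZVP//B3LYP-D3(BJ)/def2-SVP in the gas phase. Its entry for the two sides is a reaction energy that comes to -60.6 kcal/mol between the separate, relaxed molecules of the two sides, in electronic energy at ωB97X-D/def2-TZVP//B3LYP-D3(BJ)/def2-SVP in the gas phase. From B3LYP-D3(BJ)/def2-SVP to ωB97X-D/def2-TZVP//B3LYP-D3(BJ)/def2-SVP the barrier, counted from the separated molecules, rises by 4.5 kcal/mol; both barriers are in electronic energy in the gas phase.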